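Look first at what sits on the reacting atoms. In the ketene `C[CH:8]=[C:6]=O`, C8 carries a methyl group and one hydrogen and is double-bonded to C6, which also holds the ketene oxygen. In the aldehyde `CC(C)(C)OC[CH:2]=[O:4]`, C2 carries one hydrogen and is double-bonded to O4, and next to C2 stands a methylene bearing a tert-butoxy group. The product `C[C@@H:8]1[C:6](=O)[O:4][C@@H:2]1COC(C)(C)C` is a β-lactone, and the drawing says what has to happen. C8-C2 forms and C6-O4 forms, so a ring of four atoms closes: C2, C8, C6 and O4. C8-C6 drops to a single bond, and C2-O4 drops to a single bond.

How hard should that be, judged from the drawing alone? The forecaster reasoned that the aldehyde would be a poor nucleophile. It expected the ether-bearing methylene to make O4 slightly poorer still. The forecaster thought the methyl group on C8 would add slightly to the barrier. It reasoned that the second new bond would be costly to form in a closing four-membered ring. The forecaster argued that swapping two pi bonds for two sigma bonds should pay well. It expected the four-membered ring to take back a good part of that gain.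

Now for the calculation. Energies are given in electronic energy at ωB97M-V/def2-TZVP//B3LYP-D3(BJ)/def2-SVP in the gas phase, unless something else is named, and a barrier is counted from the separated molecules. For this step it finds a barrier of 21.8 kcal/mol in electronic energy above the separated molecules at ωB97M-V/def2-TZVP//B3LYP-D3(BJ)/def2-SVP in the gas phase. The blind forecast of 28.0 kcal/mol for the barrier in electronic energy above the separated molecules at ωB97M-V/def2-TZVP//B3LYP-D3(BJ)/def2-SVP in the gas phase came out 6.2 kcal/mol too high.

A working chemist then wants to know what that figure becomes as further terms join it. The first stop is the zero-point term, which brings a barrier of 23.4 kcal/mol in electronic energy with zero-point energy above the separated molecules at ωB97M-V/def2-TZVP//B3LYP-D3(BJ)/def2-SVP in the gas phase. The enthalpy of activation is the heat taken up at constant pressure in going from the separated partners to the saddle point, with thermal motion counted in. Going from electronic energy to enthalpy at B3LYP-D3(BJ)/def2-SVP in the gas phase moves the barrier, counted from the separated molecules, by 0.9 kcal/mol, which counts as about the same. Next comes a barrier of 36.0 kcal/mol in free energy (harmonic, 1 atm) above the separated molecules at ωB97M-V/def2-TZVP//B3LYP-D3(BJ)/def2-SVP in the gas phase. Put as a step, going from electronic energy to free energy (harmonic, 1 atm) at B3LYP-D3(BJ)/def2-SVP in the gas phase raises the barrier, counted from the separated molecules, by 14.2 kcal/mol. A switch in the treatment of the low modes brings a barrier of 36.7 kcal/mol in free energy (low modes after Grimme, 1 atm) above the separated molecules at ωB97M-V/def2-TZVP//B3LYP-D3(BJ)/def2-SVP in the gas phase. Moving to the other standard state gives a barrier of 34.1 kcal/mol in free energy (harmonic, 1 M) above the separated molecules at ωB97M-V/def2-TZVP//B3LYP-D3(BJ)/def2-SVP in the gas phase, and the same move on the Grimme treatment gives a barrier of 34.8 kcal/mol in free energy (low modes after Grimme, 1 M) above the separated molecules at ωB97M-V/def2-TZVP//B3LYP-D3(BJ)/def2-SVP in the gas phase.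

That leaves the question of where the step ends up once the lactone is made. The calculation has a reaction energy in electronic energy between the separate, relaxed molecules of the two sides at ωB97M-V/def2-TZVP//B3LYP-D3(BJ)/def2-SVP in the gas phase that comes to -36.3 kcal/mol. The blind forecast of -25.0 kcal/mol for the reaction energy in electronic energy between the separate, relaxed molecules of the two sides at ωB97M-V/def2-TZVP//B3LYP-D3(BJ)/def2-SVP in the gas phase came out 11.3 kcal/mol too high.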